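`CCC(=O)c1ccc[n:4][c:5]1[N:7]=[N+:9]=[N-:6]>>CCC(=O)c1ccc[n:4]2[c:5]1[n:7][n:9][n:6]2`

`C[Si](C)(C)Cc1ccc[n:4][c:5]1[N:7]=[N+:9]=[N-:6]>>C[Si](C)(C)Cc1ccc[n:4]2[c:5]1[n:7][n:9][n:6]2`

Read from left to right, both reactions drawn here are of one class: each is an azide-tetrazole ring closure.

Both reactions share one skeleton: a pyridine ring whose nitrogen is N4, with an azide group on the neighbouring ring carbon C5. The azide chain runs from N7, bonded to C5, through the central N9 to the terminal N6. In each reaction N6 bonds to the ring nitrogen N4; N4-N6 is the one new bond as drawn, and no bond breaks. The atoms N4, C5, N7, N9 and N6 then make up a five-membered ring, which shares N4 and C5 with the six-membered ring. C5-N7 gains double-bond character, and N9-N6, drawn double in the azide, becomes a bond of the new ring. The one change between the two reactions lies on the other ring carbon bonded to C5. In the propanoyl member that carbon bears a propanoyl group, attached through its carbonyl carbon; in the (trimethylsilyl)methyl member it bears a (trimethylsilyl)methyl group, attached through its methylene carbon. Either group thus stands next to C5 and plays no part in the drawn bond changes. Each product is a tetrazole ring fused to the original pyridine ring, with the group on its original carbon.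

All barriers here are electronic energies from one level, B3LYP-D3(BJ)/def2-SVP; for either member a barrier is the height above the reactant at its lowest located minimum; gaps of 1.0 kcal/mol or less are left uncalled; no structure is optimised anew in the solvent model: the geometries are the gas-phase ones.

For the propanoyl member the barrier in the gas phase is 19.0 kcal/mol, for the (trimethylsilyl)methyl member it is 20.0 kcal/mol: 1.0 kcal/mol apart, and so too close to call.

The barriers in a conductor-like polarizable continuum model of acetonitrile are 18.4 kcal/mol for the propanoyl member and 19.6 kcal/mol for the (trimethylsilyl)methyl member, a gap of 1.2 kcal/mol with the propanoyl member as the lower.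

Between the gas phase and the conductor-like model of acetonitrile the two barriers move by -0.6 kcal/mol (the propanoyl member) and -0.4 kcal/mol (the (trimethylsilyl)methyl member); the (trimethylsilyl)methyl member's barrier less the propanoyl member's makes a gap of +1.0 kcal/mol before the change and of +1.2 kcal/mol after, a move of 0.2 kcal/mol.

Taking the counted pairs of the class together, 442 pairs of 386 reactions, a single barrier moves by a median of 1.0 kcal/mol, the gap of a pair by a median of 0.3 kcal/mol, signs left aside; eight of ten gaps stay within 0.5 kcal/mol; of the 85 pairs whose gap is called in the gas phase, the order in the conductor-like model of acetonitrile is the same in 62, the reverse in none and too close to call in 23; the count takes in this pair too.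

When a further pair of the class is taken up, carry the gap over from the gas phase to the conductor-like model of acetonitrile unchanged and allow 0.5 kcal/mol, which covers eight cases of ten; the barriers themselves move at least twice as far: 1.0 kcal/mol in the median against 0.3 kcal/mol; these numbers leave aside how near the continuum model comes to the truth.

With 0.2 kcal/mol, the move of this pair's gap lies within the allowance of 0.5 kcal/mol; and an order that cannot be called in the gas phase is called in the conductor-like model of acetonitrile: the lower barrier is the propanoyl member's.

How often such an estimate holds was counted on some computed cases of the class; for further cases it may hold less often.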